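Notes to self on the hydrogen shift in `c1c[cH:3][n:8]nc1`. The forecaster pictured a hop of H3 between two ring atoms that are directly bonded to each other. That much is plain from the drawing. The ring has six members, with two nitrogens side by side, and C3 is the carbon next to N8. C3-H3 breaks and N8-H3 forms. The labelled reaction is `c1cn[n:8][cH:3]c1>>c1[cH+]c[c-:3][nH:8]n1`. The product `[c-:3]1c[cH+]cn[nH:8]1` is drawn with a formal negative charge on C3, which keeps its place in the ring but has no hydrogen any more.

How the reasoning went from there. The forecaster pictured a tight three-centre arrangement, with H3 bridging C3 and N8 while the ring bond between them would stay intact. It reasoned that two atoms bonded to each other would force acute angles at the migrating hydrogen and poor overlap along the whole way. The forecaster concluded that the barrier should be among the highest for a unimolecular process. On the geometry, the forecaster thought both partial bonds would be stretched beyond normal values. It reasoned that the product, with an electron pair parked on carbon next to a protonated nitrogen, should lie high above the reactant. The forecaster inferred that the transition state should therefore be late, and that N8-H3 would be the shorter of the two partial bonds.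

Now the calculation, starting with the geometry. The reference points come from the two minima: the optimised structures have C3-H3 measuring 1.09 Å at the reactant end of the path and N8-H3 measuring 1.02 Å at the product end of the path. At the saddle point the bond that breaks is found as C3-H3 measuring 1.37 Å at the transition state. The forecast of 1.33 Å for C3-H3 came out 0.04 Å too short, which counts as a hit. The other contact of the bridging hydrogen appears as N8-H3 measuring 1.20 Å. For this distance, the forecast of 1.28 Å for N8-H3 came out 0.08 Å too long, which counts as a hit.

Next question: how far has each bond come in electronic terms? A word on definitions: charges are IAO charges and bond orders are Wiberg bond orders in the IAO basis, at B3LYP-D3(BJ)/def2-SVP. The saddle point carries a bond order of 0.40 for C3-H3 at the transition state and a bond order of 0.45 for N8-H3. Converted into progress, C3-H3 stands at 58% of its change in bond order, and N8-H3 stands at 51% of its change in bond order. To keep one figure in mind: on average the two forming and breaking bonds stand at 54% of their change in bond order. As to where the saddle point lies along the way, the blind forecast that the transition state would be late does not hold: the transition state is central.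

The charges on the three atoms are worth writing down in pairs, minimum against saddle point. The carbon goes from C3 with a charge of -0.02 e at the reactant end of the path to C3 with a charge of -0.22 e at the transition state. The hydrogen goes from H3 with a charge of 0.15 e at the reactant end of the path to H3 with a charge of 0.33 e at the transition state. The nitrogen goes from N8 with a charge of -0.15 e at the reactant end of the path to N8 with a charge of -0.16 e at the transition state.

On the form of the profile, the path has a single stage.

Finally the energies. Convention for everything below: energies are given in electronic energy at ωB97M-V/def2-TZVP//B3LYP-D3(BJ)/def2-SVP in the gas phase, unless something else is named, and a barrier is counted from the minimum at the reactant end of the path. Between the ends the computed profile has a reaction energy of 33.3 kcal/mol in electronic energy between the minima at the two ends of the path at ωB97M-V/def2-TZVP//B3LYP-D3(BJ)/def2-SVP in the gas phase. The climb to the bridged structure is a barrier in electronic energy above the minimum at the reactant end of the path at ωB97M-V/def2-TZVP//B3LYP-D3(BJ)/def2-SVP in the gas phase that comes to 84.1 kcal/mol. Set against that figure, the blind forecast of 71.0 kcal/mol for the barrier in electronic energy above the minimum at the reactant end of the path at ωB97M-V/def2-TZVP//B3LYP-D3(BJ)/def2-SVP in the gas phase came out 13.1 kcal/mol too low.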